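Notes to self, starting at the reactant end, where the two partners are still two separate molecules. One is `CC(=O)[N-:8][N+:6](C)=[CH2:9]`. In it N6 carries the formal positive charge, a methyl group and the methylene end C9, drawn with a double bond to N6. N8 next door carries the formal negative charge and the acetyl group. The other partner is `CO[CH:7]=[CH2:4]`, a carbon-carbon double bond with the methoxy group on C7 and an unsubstituted methylene end at C4.

The product is `CO[C@@H:7]1[N:8](C(C)=O)[N:6](C)[CH2:9][CH2:4]1`, a five-membered ring made of C7, N8, N6, C9 and C4. Reading the two drawings side by side, two bonds form: C9-C4 is a new bond, and N8-C7 is a new bond. C9-N6 drops to a single bond, and C4-C7 drops to a single bond. The formal charges on N6 and N8 are gone in the product. C7 becomes a stereocentre bearing the methoxy group, and the geometry of the saddle point is the exo one.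

Questions to keep in mind while walking along the path. Where does the transition state lie between the two ends? How high is it? How far has each of the two new bonds come at a given point? Does the path have one stage, or is there a stop on the way?

Conventions, so that I do not mix things up afterwards: bond orders are Wiberg bond orders in the IAO basis, and energies are given in electronic energy at B3LYP-D3(BJ)/def2-SVP in the gas phase, unless something else is named, and a barrier is counted from the complex of the two partners.

On the number of stages, the path has a single stage.

Now the walk. On the way up, the things to look at are the two gaps between the partners, from C9 to C4 and from N8 to C7. In the calculation, at 26% of the stretch of the path in which the bonds change the electronic energy at B3LYP-D3(BJ)/def2-SVP in the gas phase is 7.8 kcal/mol above the complex of the two partners, with C9-C4 at 2.42 Å (bond order 0.20), N8-C7 at 2.48 Å (0.13).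

Next, the top itself. As for its place, the transition state comes at 36% of the stretch of the path in which the bonds change, and judged by how far the bond changes have come, the transition state is early.

Then a point past the top, again with an eye on the same two distances and their bond orders. There, at 51% of the stretch of the path in which the bonds change the electronic energy at B3LYP-D3(BJ)/def2-SVP in the gas phase is 5.3 kcal/mol above the complex of the two partners, with C9-C4 at 1.95 Å (bond order 0.65), N8-C7 at 2.26 Å (0.36).

For a finer look at each new bond on its own, the useful marker is the place where it has made half of its change. The computed path says that C9-C4 reaches half of its change at 44% of the stretch of the path in which the bonds change. For the other one, N8-C7 reaches half of its change at 63% of that stretch.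

That leaves the height of the saddle point. The path's own level yields a 9.0 kcal/mol barrier in electronic energy above the complex of the two partners at B3LYP-D3(BJ)/def2-SVP in the gas phase. A single-point energy on the same geometries comes out as a 12.6 kcal/mol barrier in electronic energy above the complex of the two partners at ωB97M-V/def2-TZVP//B3LYP-D3(BJ)/def2-SVP in the gas phase.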